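Question: for the rearrangement `NC(O)([C:2](O)=[O:4])[C:1](N)([OH:5])[CH3:3]>>NC(O)([C:2](O)([OH:4])[CH3:3])[C:1](N)=[O:5]`, how high is the barrier, where does the proton H5 stand at the saddle point, and how far along the path does that saddle point lie?

The forecaster thought at once of a methyl shift coupled to a proton transfer. As drawn, the methyl carbon C3 leaves C1 and binds to C2, while H5 passes from the hydroxyl oxygen O5 to the carbonyl oxygen O4. C2 ends as a carbon with four single bonds that carries the methyl group and two hydroxyl groups, and C1 ends as the carbonyl carbon of an amide. The forecaster reasoned that the electron push would come from O5 as its proton leaves, and that the carbonyl group at C2 would take the electrons up. It reasoned that a methyl group has neither a lone pair nor a pi system to steady itself between two carbons, so the partial bonds to C3 should be poorly kept. The forecaster pictured the proton travelling along a bent route between the two oxygens. In the forecaster's view the amino group on C1 could help the new carbonyl group, but it thought that this would not make up for a neutral, uncatalysed alkyl shift. A high barrier was therefore expected. The forecaster argued that both reorganisations would have to advance jointly, and that C2 would have to pyramidalise before the methyl group could land. It concluded that the saddle point should lie midway, with the proton expected a little past the midpoint between the oxygens.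

Now the calculation, beginning with geometry. The reacting atoms form a ring of six atoms at the transition state. Around the methyl carbon, the optimised saddle point has a C3-C1 distance of 2.32 Å at the transition state and a C2-C3 distance of 2.25 Å. The proton's old bond starts from an O5-H5 distance of 0.97 Å at the reactant end of the path. At the saddle point the same bond shows an O5-H5 distance of 1.02 Å at the transition state. On that bond, the forecast of 1.17 Å for O5-H5 was 0.15 Å too long, which counts as a hit. Toward the receiving oxygen the structure has an O4-H5 distance of 1.57 Å. The forecast of 1.25 Å for O4-H5 was 0.32 Å too short. The proton is still nearer O5 than O4, so the guess that it would be a little past the midpoint does not hold.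

The next matter is the height of the climb. A word on conventions: unless something else is named, an energy here is an electronic energy at ωB97M-V/def2-TZVP on geometries from B3LYP-D3(BJ)/def2-SVP in the gas phase, and a barrier is counted from the minimum at the reactant end of the path. Comparing methods, with the saddle point and the minima on both sides kept as optimised at B3LYP-D3(BJ)/def2-SVP, the barrier in electronic energy above the minimum at the reactant end of the path in the gas phase comes to 55.1 kcal/mol at B3LYP-D3(BJ)/def2-SVP, 61.4 kcal/mol at M06-2X/def2-TZVP and 60.9 kcal/mol at ωB97M-V/def2-TZVP. As to this height, the blind forecast of 52.0 kcal/mol for the barrier in electronic energy above the minimum at the reactant end of the path at ωB97M-V/def2-TZVP//B3LYP-D3(BJ)/def2-SVP in the gas phase was 8.9 kcal/mol too low. The path ends with a -6.6 kcal/mol reaction energy in electronic energy between the minima at the two ends of the path at ωB97M-V/def2-TZVP//B3LYP-D3(BJ)/def2-SVP in the gas phase.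

What remains is the place of the saddle point on the path, which calls for bond orders. For the terms, by bond order is meant the Wiberg bond order in the IAO basis, by charge the IAO charge, at B3LYP-D3(BJ)/def2-SVP. For the two carbon-carbon bonds, C3-C1 stands at 71% of its change in bond order at the transition state, whereas C2-C3 stands at 33% of its change in bond order. For the proton, O5-H5 stands at 18% of its change in bond order, and O4-H5 stands at 16% of its change in bond order. Over the whole set, the four forming and breaking bonds have made 35% of their change in bond order on average. Regarding the position: the blind forecast that the transition state would be central does not hold: this is an early transition state.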